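Look first at what surrounds the reacting atoms in the drawing: `COc1ccc(cc1)CN1[C@@H](Cn2c(=O)[nH:3][c:2](=[O:5])c(c2)C)C1.[OH2:7]>>C([C@@H]1N(C1)Cc1ccc(cc1)OC)n1c([n:3][c:2]([OH:5])c(c1)C)=O.[OH2:7]`. C2 carries the carbonyl oxygen O5 and is bonded to N3, which carries H3. C2 is also bonded to the ring carbon that bears the methyl group, and N3 to the second ring carbonyl carbon. What hangs on the other ring nitrogen? You find a methylene link to a three-membered nitrogen ring, and that ring's nitrogen bears a methoxybenzyl group. The water brings O7, which carries H7.

Which bonds have to change? O5-H7 forms and H3-O7 forms; N3-H3 breaks and H7-O7 breaks. In kind, the step is a proton shift from a nitrogen to the oxygen of the carbonyl group beside it, with water carrying the proton.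

What would you predict from the structures alone? The forecaster pictured water bridging N3 and O5 in a single concerted relay. The forecaster judged the step clearly uphill and the transition state late. The forecaster reasoned that the water bridge would make the shift cheaper than a shift with no water. The forecaster reasoned that in the gas phase nothing would stabilise the charge separation. The forecaster thought O5 the basic site. It reasoned that the water proton would move to O5 early. It expected a substantially formed O5-H7 bond at the saddle point because of the high-energy product. It expected N3-H3 to be clearly stretched, with the proton shared between N3 and water.

How long are these bonds at the transition state? For scale, take N3-H3 measuring 1.02 Å in the path's first minimum and H7-O7 measuring 0.97 Å at the reactant end of the path. Beside them stand O5-H7 measuring 1.00 Å at the path's end and H3-O7 measuring 0.98 Å at the path's product end. The computed saddle point has lengths of 1.25 Å for O5-H7 and 1.16 Å for H3-O7 and 1.36 Å for N3-H3 and 1.18 Å for H7-O7. The forecast of 1.20 Å for O5-H7 proved 0.05 Å too short. On the nitrogen side, the guess of 1.30 Å for N3-H3 came out 0.06 Å too short.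

Now a second measure: Wiberg bond orders come from GFN2-xTB. For the bonds that form, the saddle point shows an O5-H7 bond order of 0.37 at the transition state and an H3-O7 bond order of 0.54. For the bonds that break, you read an N3-H3 bond order of 0.33 and an H7-O7 bond order of 0.47. By both the lengths and the bond orders, the water proton moves to O5 later than forecast, trailing H3's move to the water. Around C2, the calculation yields a C2-N3 bond order of 1.33 and a C2-O5 bond order of 1.37.

How high is the step? To the energies, then: the zero is the two partners' complex, with gas-phase electronic energy. OrbMol v2 (a neural network potential) provided the energies and coordinates. The potential aims to copy ωB97M-V/def2-TZVPD. Every electronic energy carries a correction from a small network taught on similar steps at the potential's target DFT level. For the height of the step, the calculation returns an activation barrier of 19.7 kcal/mol. The blind guess of 21.0 kcal/mol for the barrier turned out 1.3 kcal/mol too high. And where does the step finish? For the finish you have a reaction energy of 9.8 kcal/mol from the first minimum to the last, the products staying together as one complex. Just one starting conformer and arrangement of the partners was followed. Zero-point energy is left out of the electronic energies, while a hydrogen moves in this step. Not drawn is a hydrogen bond at all three points, from a hydroxyl hydrogen that stays on its atom to a bridging oxygen.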